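`[CH:7]#[N+:1][S-:9].C[C:3]1=[CH:4]CCC1=O`

We begin at the whiteboard with the bonds. Two new single bonds have to be made, and nothing has to break outright: C7 and S9 each need a carbon partner, C3-C4 drops to a single bond, and C7-N1 drops to a double bond.

Let us put the two partners up: `[CH:7]#[N+:1][S-:9]` and `C[C:3]1=[CH:4]CCC1=O`. In the open-chain partner, C7 carries one hydrogen and a triple bond to N1, and N1 is joined to S9. N1 has the formal positive charge and S9 the formal negative one. In the ring partner, C3 bears the methyl group and is joined to the carbonyl carbon, while C4 bears one hydrogen.

The ends C7 and S9 can meet the ends C3 and C4 in two ways, and that is our fork. On path 1, C7-C3 forms and S9-C4 forms: `[CH:7]#[N+:1][S-:9].C[C:3]1=[CH:4]CCC1=O>>C[C@@:3]12C(=O)CC[C@@H:4]1[S:9][N:1]=[CH:7]2`. Here C3 ends up joined to four carbons: the methyl carbon, the carbonyl carbon, C4 and C7. On path 2 the pairing is crossed, C7-C4 forms and S9-C3 forms: `[CH:7]#[N+:1][S-:9].C[C:3]1=[CH:4]CCC1=O>>C[C@:3]12C(=O)CC[C@H:4]1[CH:7]=[N:1][S:9]2`. Here C3 ends up joined to three carbons and S9. The new ring runs through C3, C7, N1, S9 and C4 on path 1, and through C3, S9, N1, C7 and C4 on path 2. Both products are fused pairs of five-membered rings, and both keep the carbonyl group.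

We now have several open questions on the board. How far have the new bonds come at each transition state? How high is each barrier? Which path has the lower one, and by how much? And what sets the two transition states apart?

We need a yardstick for progress, and here it is: the bond orders are of Wiberg's kind, in the IAO basis, at B3LYP-D3(BJ)/def2-SVP.

Let us walk path 1 up to its transition state, with C7 reaching for C3 and S9 reaching for C4. C7-C3 has covered 28% of the way to its product bond order at the transition state of path 1, and S9-C4 has covered 31% of the way to its product bond order. Across the pair, the two forming bonds have made 30% of their change in bond order on average.

Now we take the crossed pairing, with C7 reaching for C4 and S9 reaching for C3. C7-C4 has covered 30% of the way to its product bond order at the transition state of path 2, and S9-C3 has covered 18% of the way to its product bond order. Across this pair, the two forming bonds have made 24% of their change in bond order on average.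

That settles the bonds for the moment, and we turn to the heights of the two transition states. Our convention for energies goes on the board: the level is ωB97M-V/def2-TZVP//B3LYP-D3(BJ)/def2-SVP in the gas phase and the energies are given in electronic energy, unless something else is named; a barrier is counted from the separated molecules. Setting the two paths side by side in the calculation, from path 1 to path 2 the barrier in electronic energy above the separated molecules at ωB97M-V/def2-TZVP//B3LYP-D3(BJ)/def2-SVP in the gas phase goes up by 2.5 kcal/mol, from 7.5 kcal/mol to 10.0 kcal/mol. On these computed heights, path 1 is favoured over path 2, of the paths computed.

What sets the two transition states apart? We can begin with how much bond change each one carries: the mean share of their change in bond order that the two forming bonds have made at the transition state of path 2, 24%, is smaller than that at the transition state of path 1, 30%. Where do they stand along their paths? We find that the transition state is early in both paths.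

Next we ask whether the two new bonds keep pace within each path, a balance that one number can capture. The synchronicity at the transition state of path 2, 0.76, is smaller than that at the transition state of path 1, 0.94. Looking at the pair on path 1, at the transition state of path 1, S9-C4 and C7-C3 are about equally far along.

What about the far end of each path, where the two fused products lie? The reaction energy in electronic energy between the separate, relaxed molecules of the two sides at ωB97M-V/def2-TZVP//B3LYP-D3(BJ)/def2-SVP in the gas phase on path 1, -47.4 kcal/mol, and that on path 2, -47.4 kcal/mol, are about the same.

One more look at the board: how far does the gap hang on the method behind the energies? The barrier in electronic energy above the separated molecules at B3LYP-D3(BJ)/def2-SVP in the gas phase on path 1, 3.4 kcal/mol, and that on path 2, 4.0 kcal/mol, are about the same.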